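Here is the step on the board, as drawn: `CN(CC1(C[OH:5])CCCC1)c1nc(=O)c2cc(C(F)(F)F)cc([N+](=O)[O-])c2s1.CN(C)c1cc[n+:4]([C:1](C)=O)cc1.C[C:3](=O)[O-:9]>>CN(CC1(C[O:5][C:1](C)=O)CCCC1)c1nc(=O)c2cc(C(F)(F)F)cc([N+](=O)[O-])c2s1.C[C:3](=O)[OH:9].CN(C)c1cc[n:4]cc1`.

The forecaster pictured the alcohol oxygen O5 attacking the activated acetyl carbon C1. The forecaster saw the drawings, the bonds that change, the method and the questions, and no number. It expected a tight ion pair in the gas phase, with the acetate held to the acetyl dimethylaminopyridinium by charge attraction. It reasoned that acetate is a very strong base in the gas phase, so the proton should move readily toward O9. It judged the pyridinium nitrogen an excellent leaving group, and it reasoned that the dimethylamino group would strengthen the acyl bond somewhat. The forecaster expected the cost to come mainly from reorganising the ion pair, bending the acetyl group and partly breaking the acyl bond. It reasoned that proton transfer would pay back much of this cost. The forecaster judged the barrier from that balance. It expected C1-N4 to be clearly stretched at the saddle point. It pictured O5-C1 as partial but fairly advanced. It expected that bond to stand at a similar stage because developing alkoxide character should pull the oxygen in early.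

Let us look at the board again. In the drawing, N4 bears the positive charge and O9 the negative one. O5-C1 forms and C1-N4 breaks, while O5-H5 breaks and H5-O9 forms.

The drawing shows an acyl transfer from an acyl pyridinium ion to an alcohol, with a carboxylate taking the proton.

Now we turn to the calculation.

Behind the geometries and energies stands a neural network potential named OrbMol v2. The potential was fitted to ωB97M-V with def2-TZVPD. Electronic energies were corrected by a small network taught on like steps at the potential's target DFT level.

For the energies, gas-phase electronic energy is meant, counted from the minimum on the reactant side; at the reactant end the molecules lie together as a single complex.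

How high is the step? The calculation returns a 9.0 kcal/mol barrier. The blind guess of 12.0 kcal/mol for the barrier turned out 3.0 kcal/mol too high. The barrier is counted from one conformer and arrangement of the partners, and a lower one is not ruled out.

The step as drawn carries a -8.3 kcal/mol reaction energy, from start to end of the path, where the products lie together as one complex.

Next we take up the proton H5. Here we have O5-H5 of length 1.00 Å at the reactant end of the path and O5-H5 at 1.23 Å in the transition structure. On the acetate side, we write down H5-O9 at 1.19 Å in the transition state and H5-O9 at 0.98 Å in the path's last minimum.

Before we compare bonds, one definition goes on the board: the bond orders are of Wiberg's kind, by GFN2-xTB. For the proton, the optimised structure has O5-H5 with a bond order of 0.39 in the transition state and H5-O9 with a bond order of 0.45. Within the acetate, we note C3-O9 with a bond order of 1.30.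

Now the bond to the pyridine nitrogen. We find C1-N4 with a bond order of 0.82. Its lengths are C1-N4 at 1.47 Å in the path's first minimum and C1-N4 at 1.53 Å at the saddle point. The forecast of 1.72 Å for C1-N4 was 0.19 Å too long.

That leaves the new bond to the alcohol oxygen, with O5-C1 with a bond order of 0.37. The computed lengths are O5-C1 at 1.36 Å at the path's product end and O5-C1 at 1.91 Å at the saddle point. The forecast of 1.72 Å for O5-C1 proved 0.19 Å too short. Electronic energies hold no zero-point energy, while a hydrogen moves in this step. The path ends with the pyridine off the carbon, and a shallow adduct in between cannot be ruled out at the reference level.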